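`Cl[C:9](=[CH2:2])[CH:8]=[O:6].C1[CH:7]=[CH:4]1`

Ring to track: six atoms, C2, C9, C8, O6, C4 and C7, in `Cl[C:9](=[CH2:2])[CH:8]=[O:6].C1[CH:7]=[CH:4]1>>Cl[C:9]1=[CH:8][O:6][C@H:4]2C[C@H:7]2[CH2:2]1`. As drawn, from left to right, this step is a hetero-Diels-Alder reaction of a heterodiene with an alkene. On the left stands `[CH2:2]=[C:9](Cl)[CH:8]=[O:6]`, a three-carbon chain with a methylene end at C2, a chlorine on C9 and an aldehyde carbon, C8, carrying O6. Its partner is `[CH:4]1=[CH:7]C1`, a three-membered carbon ring with its double bond between C7 and C4 and a methylene as the third ring atom. The right side is one molecule, `Cl[C:9]1=[CH:8][O:6][C@H:4]2C[C@H:7]2[CH2:2]1`: a six-membered ring holding O6, fused to the three-membered ring at C4 and C7. Two new bonds: C2-C7 forms, and O6-C4 forms. Three drawn double bonds go: C2-C9 drops to a single bond, C8-O6 drops to a single bond, C7-C4 drops to a single bond. C9-C8 rises to a double bond. Shape at the transition state: exo. The two reaction energies told here are taken between the separate, relaxed molecules of the two sides, as the product side's energy less the reactant side's; throughout this class two molecules become one; a single level serves throughout, B3LYP-D3(BJ)/def2-SVP in the gas phase, for geometries and harmonic frequencies too. This step's reaction energy: -57.9 kcal/mol in electronic energy, -51.5 kcal/mol with zero-point energy; the correction is +6.4 kcal/mol. Zero-point energy is what vibrations hold even at absolute zero; two molecules end as one, so free motion has turned into further vibrations, and the product side holds more zero-point energy. Over all 22,029 computed steps in which two molecules become one, whatever their class, none larger than 28 non-hydrogen atoms, the corrections centre on a median of +4.5 kcal/mol, with four in five between +3.4 kcal/mol and +5.6 kcal/mol; for a similar step of a class not counted here: add 4.5 kcal/mol to its electronic reaction energy; margin 1.1 kcal/mol. That count is mostly of cycloadditions, though, and a whole class of any kind can lie outside its margin. In this class by itself 174 steps are counted: a median correction of +5.3 kcal/mol, with four in five from +4.9 kcal/mol to +6.0 kcal/mol; this step's own correction lies over that range. On a further step of the class the estimate of the reaction energy with zero-point energy is its electronic reaction energy plus 5.3 kcal/mol, give or take 0.7 kcal/mol (how far that range reaches from its median); both margins are on the correction between the two kinds of energy, neither on the level's own error. On this step, by the count of molecules alone, -57.9 kcal/mol plus 4.5 kcal/mol gives -53.4 kcal/mol, 1.9 kcal/mol from the computed -51.5 kcal/mol: outside the count's margin of 1.1 kcal/mol. By the class's median, -57.9 kcal/mol plus 5.3 kcal/mol, the estimate for this step is -52.6 kcal/mol: a gap of 1.1 kcal/mol to the computed -51.5 kcal/mol, outside the class's margin of 0.7 kcal/mol; the nearer estimate is the class's.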